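The bonds to be made and broken are read from the labels of `C[C:8]([CH3:6])=[CH:10][N-:5][N+:1]#[C:3]c1cccc([N+](=O)[O-])c1>>C[C:8](=[CH2:6])/[CH:10]=[N:5]\[N:1]=[CH:3]\c1cccc([N+](=O)[O-])c1`: H6-C3 forms and H6-C6 breaks. The step drawn here, read from left to right, is a [1,6] shift of hydrogen from a methyl group, cis to the dipole on the far carbon of the vinyl group, to the nitrile carbon of an N-vinyl nitrile imine, giving an azine. This shift is one of two rival steps of this nitrile imine, and this calculation does not show it to beat the other, ring closure to a 4H-pyrazole.

On the left stands the nitrile imine, whose chain runs from C8 through C10, N5 and N1 to C3. C8 carries two methyl groups, one of them built on C6, and C8-C10 is drawn as a double bond. C10 bears one hydrogen and is joined to N5 by a single bond. N5 carries a formal negative charge and its neighbour N1 a formal positive charge. N1-C3 is drawn as a triple bond, and C3 bears a phenyl ring with a nitro group meta to it. C3 has no hydrogen on this side; C6 has three, H6 among them.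

On the right stands the azine, an open chain in which N5 and N1 are joined by a single bond and carry no formal charge. C6-C8 rises to a double bond, and C6 is now a methylene end with two hydrogens. C8-C10 drops to a single bond. C10-N5 rises to a double bond. N1-C3 is drawn double on this side, and C3 bears the former H6 and the aryl ring. As drawn, C8 and N1 lie cis across C10-N5, while N5 and the aryl ring lie trans across N1-C3.

Reaction energies are differences between the reactant and the product, each at its lowest located minimum; the geometries come from B3LYP-D3(BJ)/def2-SVP and stay the same at both levels; the energies are electronic, in the gas phase. This step's reaction energy reads -20.8 kcal/mol at B3LYP-D3(BJ)/def2-SVP and -22.1 kcal/mol at B3LYP-D3(BJ)/def2-TZVP: a shift of -1.3 kcal/mol. In this class, with 99 steps counted, the median shift is -1.4 kcal/mol, with eight of ten between -1.9 kcal/mol and -0.7 kcal/mol; among those counted, this step lies inside that span. With a further step of this class in hand, take 1.4 kcal/mol off the value at B3LYP-D3(BJ)/def2-SVP, and the result estimates that step's reaction energy at B3LYP-D3(BJ)/def2-TZVP, with a margin of 0.7 kcal/mol, that span's farthest reach from its median; it is the shift's spread that the margin measures: how near either level comes to the true value is another matter. Worked on this step, -20.8 kcal/mol less 1.4 kcal/mol makes -22.2 kcal/mol; the value computed at B3LYP-D3(BJ)/def2-TZVP is -22.1 kcal/mol, 0.1 kcal/mol away, inside the margin; without the median shift the two values lie 1.3 kcal/mol apart.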